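`O=[N+]([O-])c1cccc([C:8]2=[C:1](Cl)[CH2:9][O:3][C:2](=O)[CH2:7]2)c1`

C8 carries a phenyl ring with a nitro group in the meta position, and C1, joined to C8 by the double bond of the ester ring, carries a chlorine. Each of these two atoms has a methylene group beside it: C7 on C8 and C9 on C1. C7 is bonded to C2, the carbonyl carbon of an ester group, and C9 is bonded to O3, the ring oxygen of that ester, which closes the ring at C2. The reactant's ester ring has six members, five carbons and one oxygen.

What does the step do with this ring? As drawn, the reaction is `O=[N+]([O-])c1cccc([C:8]2=[C:1](Cl)[CH2:9][O:3][C:2](=O)[CH2:7]2)c1>>O=[C:2]=[O:3].O=[N+]([O-])c1cccc([C:8](=[CH2:7])[C:1](Cl)=[CH2:9])c1`. The ester ring is gone on the right-hand side, and two molecules stand there: carbon dioxide and an open-chain diene that keeps the chlorine and the nitrophenyl ring.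

Which bonds have to break? Two bonds break, and each is a ring bond: C7-C2 on the carbon side of the ester group and C9-O3 on its oxygen side. These two breaks free C2 and O3 as one unit, with the carbonyl oxygen still on C2.

What becomes of the atoms at the broken ends? O3-C2 rises to a double bond, and with the carbonyl double bond already on C2 this makes carbon dioxide. C7 and C9 become methylene ends of the diene: C7-C8 rises to a double bond, and C1-C9 rises to a double bond. The old ring double bond gives way, and C8-C1 drops to a single bond. Every ring atom has a bond that changes; the bonds to the chlorine and to the phenyl ring stay as drawn.

How high is the barrier to this fragmentation?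

No structure was relaxed in a solvent: each number there rests on single points at the gas-phase geometries and is set against the gas phase; energies are electronic, at B3LYP-D3(BJ)/def2-SVP, the barrier counted from the minimum at the reactant end of the path; 0.5 kcal/mol or less counts as about the same. The calculation finds for the step a barrier of 39.5 kcal/mol in the gas phase.

With the conductor-like model, acetonitrile lowers the barrier by 1.4 kcal/mol; toluene lowers it by 0.7 kcal/mol. With SMD, acetonitrile lowers the barrier by 0.8 kcal/mol; toluene leaves it unchanged to the tenth of a kcal/mol: the second counts as about the same as in the gas phase. Between the conductor-like model and SMD the barrier differs most for toluene: by 0.7 kcal/mol, SMD's being the higher.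

By charge is meant the IAO charge. The labelled atoms are the ring atoms of the reactant as drawn, C1, C2, C7, C8, C9 and O3: at them C7-C2 and C9-O3 break, C7-C8, C1-C9 and O3-C2 each rise to a double bond, and C8-C1 drops to a single bond. At the transition state the labelled atoms bear 0.25 e more charge, signs aside, than at the reactant end of the path. Of every 100 steps computed alike whose labelled atoms bear over 0.10 e more charge, signs aside, at the transition state, acetonitrile in the conductor-like model lowers the barrier in 62, leaves it about the same in 21 and raises it in 17: this step is one of the 62 with the lower barrier; in SMD acetonitrile lowers this step's barrier.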